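Put yourself in the seat of somebody who has only the drawing in front of them. The forecaster thought at once that this step would be costly. Here is the drawing: `O=C[CH2:1][C:2](=[O:8])[NH2:6]>>[H][H].[H]/[N:6]=[C:2]1\[O:8][C@H:1]1C=O`.

What can you read off it without any help? The reactant `[NH2:6][C:2](=[O:8])[CH2:1]C=O` carries an amide group and a formyl group on the same carbon, C1. C1-H1 breaks and N6-H6 breaks. The two freed hydrogens join, so H6-H1 forms and leaves as `[H][H]`. O8-C1 forms, which closes a ring of three atoms, C1, C2 and O8. C2-O8 drops to a single bond, and N6-C2 rises to a double bond outside that ring. The reacting atoms make up a ring of six at the saddle point.

How did the forecast run from there? The forecaster reasoned that two sigma bonds to hydrogen would have to be stretched before the new bond between the hydrogens could pay anything back. It reasoned that turning the amide oxygen into a ring oxygen would add to the price of a plain loss of hydrogen. The forecaster thought the formyl group on C1 might help somewhat, but it thought that this help could not make up for the rest. The product should therefore lie well above the reactant, and the forecaster concluded that the transition state would look like the product. The two breaking bonds were expected to be largely severed there. The contact between the two hydrogens was expected to be already short, while the ring-closing bond from oxygen to carbon was expected to be still clearly stretched beyond a finished single bond.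

Now you turn to the calculation, geometry to begin with. The saddle point shows H6-H1 at 0.89 Å and O8-C1 at 2.01 Å and C1-H1 at 1.78 Å and N6-H6 at 1.60 Å at the transition state. For reference, the calculation gives an H6-H1 distance of 0.76 Å at the product end of the path and an O8-C1 distance of 1.50 Å.

How far has each bond come? A word on the yardstick: the bond orders are of Wiberg's kind, in the IAO basis and the charges are IAO charges, at B3LYP-D3(BJ)/def2-SVP. For the two bonds to hydrogen, C1-H1 has made 75% of its change in bond order at the transition state, and N6-H6 has made 74% of its change in bond order. For the two new bonds, H6-H1 has made 61% of its change in bond order, and O8-C1 has made 41% of its change in bond order. As for the sequence, along the path C1-H1 changes before O8-C1, and along the path N6-H6 changes before O8-C1. As for the shape of the path, the path runs in one stage. What happens to the hydrogen that leaves carbon? The calculation gives H1 with a charge of 0.14 e at the reactant end of the path. At the saddle point it gives H1 with a charge of -0.08 e at the transition state.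

Then the energies, and you need the convention for them: energies are given in electronic energy at ωB97M-V/def2-TZVP//B3LYP-D3(BJ)/def2-SVP in the gas phase, unless something else is named, and a barrier is counted from the minimum at the reactant end of the path. The calculation gives a reaction energy of 75.4 kcal/mol in electronic energy between the minima at the two ends of the path at ωB97M-V/def2-TZVP//B3LYP-D3(BJ)/def2-SVP in the gas phase. For the climb itself, on this one geometry the barrier in electronic energy above the minimum at the reactant end of the path in the gas phase comes to 108.5 kcal/mol at B3LYP-D3(BJ)/def2-SVP, 117.9 kcal/mol at M06-2X/def2-TZVP and 115.2 kcal/mol at ωB97M-V/def2-TZVP.

That leaves the guesses, one by one. On the distance between the hydrogens: the blind forecast of 1.00 Å for H6-H1 at the transition state came out 0.11 Å too long, which counts as a hit. On the ring-closing contact: the forecast of 1.95 Å for O8-C1 came out 0.06 Å too short, which counts as a hit. On the place of the saddle point along the path: the blind forecast that the transition state would be late holds: the transition state is late. On the height of the climb: the blind forecast of 108.0 kcal/mol for the barrier in electronic energy above the minimum at the reactant end of the path at ωB97M-V/def2-TZVP//B3LYP-D3(BJ)/def2-SVP in the gas phase came out 7.2 kcal/mol too low.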